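`CO[C:4](=[S:3])[O:9][c:1]1ccc(-c2ccncc2)cc1`

A: How high is the barrier of this step, and how far does that number differ from one level of theory to another?

B: Good question, and we can take it slowly, beginning with the left side of the drawing. C1 is a carbon of a benzene ring, and the ring carbon opposite C1 carries a pyridine ring. O9 sits on C1 and links it to C4. C4 holds three groups: O9, a methoxy group and S3, which is joined to it by a double bond. Now look at both sides at once.

Written out, the step is `CO[C:4](=[S:3])[O:9][c:1]1ccc(-c2ccncc2)cc1>>CO[C:4]([S:3][c:1]1ccc(-c2ccncc2)cc1)=[O:9]`.

Compare the two sides atom by atom. On the right, S3 sits on C1, and C4 holds O9 by a double bond. C1-S3 forms and C1-O9 breaks. O9-C4 rises to a double bond, and C4-S3 drops to a single bond.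

The step drawn here, read from left to right, is a 1,3 shift of an aryl group from oxygen to sulfur in O-aryl thiono compounds.

The saddle point and the minima on both sides were optimised at B3LYP-D3(BJ)/def2-SVP, and every other level is a single point on those structures. That leaves three open questions. How high is the saddle point at each level? What reaction energy comes with each? How far does each level stand from the level of the structures?

Before any energy, the convention: the level is B3LYP-D3(BJ)/def2-SVP in the gas phase, the energies are given in electronic energy and a barrier is counted from the reactant at its lowest located minimum, unless something else is named.

Take the barrier first. The optimised structures give a barrier that comes to 43.2 kcal/mol in electronic energy above the reactant at its lowest located minimum at B3LYP-D3(BJ)/def2-SVP in the gas phase. Now the single points, one after another. The first of them yields a barrier that comes to 43.2 kcal/mol in electronic energy above the reactant at its lowest located minimum at B3LYP/def2-SVP//B3LYP-D3(BJ)/def2-SVP in the gas phase. The second, with a new basis set, brings a barrier that comes to 42.1 kcal/mol in electronic energy above the reactant at its lowest located minimum at B3LYP-D3(BJ)/6-31G(d)//B3LYP-D3(BJ)/def2-SVP in the gas phase. A new name appears in the third, which carries a barrier that comes to 41.8 kcal/mol in electronic energy above the reactant at its lowest located minimum at PBE0-D3(BJ)/def2-TZVP//B3LYP-D3(BJ)/def2-SVP in the gas phase. The fourth and final one shows a barrier that comes to 44.8 kcal/mol in electronic energy above the reactant at its lowest located minimum at ωB97M-V/def2-TZVP//B3LYP-D3(BJ)/def2-SVP in the gas phase.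

Now turn to the product, and go through the levels in the same order. The optimised structures give a -13.1 kcal/mol reaction energy in electronic energy between the reactant and the product, each at its lowest located minimum at B3LYP-D3(BJ)/def2-SVP in the gas phase. The first single point yields a -13.0 kcal/mol reaction energy in electronic energy between the reactant and the product, each at its lowest located minimum at B3LYP/def2-SVP//B3LYP-D3(BJ)/def2-SVP in the gas phase. The second brings a -13.5 kcal/mol reaction energy in electronic energy between the reactant and the product, each at its lowest located minimum at B3LYP-D3(BJ)/6-31G(d)//B3LYP-D3(BJ)/def2-SVP in the gas phase. The third carries a -15.6 kcal/mol reaction energy in electronic energy between the reactant and the product, each at its lowest located minimum at PBE0-D3(BJ)/def2-TZVP//B3LYP-D3(BJ)/def2-SVP in the gas phase. The fourth shows a -14.8 kcal/mol reaction energy in electronic energy between the reactant and the product, each at its lowest located minimum at ωB97M-V/def2-TZVP//B3LYP-D3(BJ)/def2-SVP in the gas phase.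

That leaves your second question, the distance of each barrier from the level of the structures. Begin with the dispersion term, which has its own entry: at B3LYP-D3(BJ)/def2-SVP, in electronic energy, the D3(BJ) dispersion term moves the barrier, counted from the reactant at its lowest located minimum, by 0.0 kcal/mol: the two values count as about the same. Then comes the basis set: going from B3LYP-D3(BJ)/def2-SVP to B3LYP-D3(BJ)/6-31G(d)//B3LYP-D3(BJ)/def2-SVP, in electronic energy in the gas phase, lowers the barrier, counted from the reactant at its lowest located minimum, by 1.1 kcal/mol. The third single point is next: going from B3LYP-D3(BJ)/def2-SVP to PBE0-D3(BJ)/def2-TZVP//B3LYP-D3(BJ)/def2-SVP, in electronic energy in the gas phase, lowers the barrier, counted from the reactant at its lowest located minimum, by 1.4 kcal/mol. And for the fourth, going from B3LYP-D3(BJ)/def2-SVP to ωB97M-V/def2-TZVP//B3LYP-D3(BJ)/def2-SVP, in electronic energy in the gas phase, raises the barrier, counted from the reactant at its lowest located minimum, by 1.6 kcal/mol.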